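What could the forecaster see, and what could it not? It had the drawn step in front of it: `[H]/N=[C:6](/N)[N:4](O)/[N:2]=[CH:7]\C>>[H]/N=[C:6](/N)[N:2]([CH-:7]C)/[N:4]=[O+]/[H]`. It also had the list of bonds that change, the level and the medium, and it had no number from the calculation. What can anyone read off these structures? In the reactant, C6 stands on N4, and N4 also carries the hydroxyl group. N4 is joined by a single bond to N2, and N2 is joined by a double bond to C7, which carries a methyl group. In the product, C6 stands on N2. The C6-N2 bond forms and the N4-C6 bond breaks, C7-N2 drops to a single bond, and the bond from N4 to the oxygen rises to a double bond. The product as drawn has a negative formal charge on C7 and a positive formal charge on the oxygen, which keeps its hydrogen.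

Everything beyond that had to be reasoned. The forecaster pictured C6 sliding across the nitrogen-nitrogen bond with partial bonds to both atoms at once. It reasoned that two partial bonds on one carbon would be costly. The forecaster argued that the separated charges of the product would make the cost much worse. It thought that the nitrogens on C6 would offset only a small part of that price. The forecaster concluded that the step would be strongly uphill. It inferred that the transition state should resemble the product. It expected C6-N2 to be near a stretched single bond and N4-C6 to be noticeably longer. The forecaster inferred a figure for the barrier from these costs.

Three things now have to be known: how high the barrier is, how long the two bonds are at the transition state, and where on the path that point lies. An energy means nothing until its terms are fixed, and here the level is ωB97M-V/def2-TZVP//B3LYP-D3(BJ)/def2-SVP in the gas phase and the energies are given in electronic energy, unless something else is named; a barrier is counted from the minimum at the reactant end of the path.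

So how high is the climb? Keeping the structures of the saddle point and of the minima on both sides as B3LYP-D3(BJ)/def2-SVP gave them, the barrier in electronic energy above the minimum at the reactant end of the path in the gas phase is 61.7 kcal/mol at B3LYP-D3(BJ)/def2-SVP, 67.0 kcal/mol at M06-2X/def2-TZVP and 66.4 kcal/mol at ωB97M-V/def2-TZVP. The blind forecast of 62.0 kcal/mol for the barrier in electronic energy above the minimum at the reactant end of the path at ωB97M-V/def2-TZVP//B3LYP-D3(BJ)/def2-SVP in the gas phase lies 4.4 kcal/mol under the calculated value. And where does the path end, once the climb is over? The step carries a reaction energy in electronic energy between the minima at the two ends of the path at ωB97M-V/def2-TZVP//B3LYP-D3(BJ)/def2-SVP in the gas phase that comes to 23.3 kcal/mol.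

Next come the distances, one bond at a time. The new bond has its final value in a C6-N2 distance of 1.49 Å at the product end of the path, and the optimised structure of the saddle region has a C6-N2 distance of 1.76 Å at the transition state. The forecast of 1.75 Å for C6-N2 is 0.01 Å shorter than the calculated value and counts as a hit. The bond that is being given up starts with an N4-C6 distance of 1.44 Å at the reactant end of the path, and the calculation then has an N4-C6 distance of 2.02 Å at the transition state. The forecast of 1.95 Å for N4-C6 is 0.07 Å shorter than the calculated value and counts as a hit. Set side by side, N4-C6 at the transition state, 2.02 Å, is longer than C6-N2, 1.76 Å.

Distances alone leave a question open: how much of each bond is there at that point? A sceptic asks first what the measures mean, and the bond orders are of Wiberg's kind, in the IAO basis and the charges are IAO charges, at B3LYP-D3(BJ)/def2-SVP. The two bonds on the move show a C6-N2 bond order of 0.47 at the transition state and an N4-C6 bond order of 0.32. The drawn double bond on N2 comes in with a C7-N2 bond order of 1.60.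

Three atoms deserve a look at both points of the path. One nitrogen shows a charge of 0.01 e on N4 at the reactant end of the path and a charge of -0.20 e on N4 at the transition state. The other nitrogen shows a charge of -0.19 e on N2 at the reactant end of the path and a charge of -0.10 e on N2 at the transition state. The shifting carbon shows a charge of 0.34 e on C6 at the reactant end of the path and a charge of 0.37 e on C6 at the transition state.

Does the path pause anywhere on the way? Along the path the bonds change in one stage. What remains is the measure of progress for each bond. C6-N2 has made 54% of its change in bond order at the transition state, and N4-C6 has made 70% of its change in bond order. On average the two forming and breaking bonds stand at 62% of their change in bond order, and the pair comes with a synchronicity of 0.87 at the transition state. As to the place of that point on the path, the blind forecast that the transition state would be late holds: the saddle point is late.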